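The groups at the reacting atoms can be read straight from the drawing: `CCC/[C:7](=[N:8]\C)[C:5](C)=[N+:9]=[N-:1]>>CCC[c:7]1[n:8](C)[n:1][n:9][c:5]1C`. The step drawn here, read from left to right, is a ring closure of an alpha-diazoimine to a 1,2,3-triazole.

The reactant `CCC/[C:7](=[N:8]\C)[C:5](C)=[N+:9]=[N-:1]` is an open chain with an imine and a diazo group on neighbouring carbons. C7, the imine carbon, carries a propyl group and is doubly bonded to N8. The imine nitrogen N8 carries a methyl group. A single bond, C7-C5, joins the imine carbon to the diazo carbon. C5 carries a methyl group and is doubly bonded to N9, the inner nitrogen of the diazo group, which bears a formal positive charge. N9 is in turn doubly bonded to the terminal nitrogen N1, which bears a formal negative charge and has no other bonding partner. As drawn, N8 and N1 are separated by the chain of C7, C5 and N9.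

One molecule gives one molecule, and every atom of the reactant is kept. The one new bond is N8-N1, which joins the imine nitrogen to the terminal diazo nitrogen and closes a ring of five atoms: C7, N8, N1, N9 and C5. Written with localised bonds, the ring has N8-C7 and C5-N9 as bonds that drop to single bonds, and C7-C5 as a bond that rises to a double bond. No bond is drawn as breaking, and N9 and N1 remain bonded to each other. The product is the neutral triazole `CCC[c:7]1[c:5](C)[n:9][n:1][n:8]1C`, in which N8 now bears its methyl group and two ring bonds, and the formal charges of the diazo group are gone.

On geometries from B3LYP-D3(BJ)/def2-SVP throughout: electronic energies in the gas phase, with barriers from the reactant at its lowest located minimum. The barrier of this step: 7.9 kcal/mol at B3LYP-D3(BJ)/def2-SVP; 8.5 kcal/mol at B3LYP-D3(BJ)/def2-TZVP; the move, +0.6 kcal/mol. That move has a median of +1.0 kcal/mol in its class (64 steps computed alike) and runs from +0.4 kcal/mol to +1.3 kcal/mol in eight of ten: this step lies inside that span. Add the class's median to a barrier at B3LYP-D3(BJ)/def2-SVP: in eight of ten or more of these steps the sum lay within 0.6 kcal/mol of the barrier at B3LYP-D3(BJ)/def2-TZVP; on a next step of the class allow for as much. Held against this step: the sum, 8.9 kcal/mol, lies 0.4 kcal/mol from the barrier at B3LYP-D3(BJ)/def2-TZVP, 8.5 kcal/mol: inside the allowance.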